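Two bonds have to form in `FC(F)(F)[C:3]([CH:9]=[CH2:6])=[O:4].CCS[CH:2]=[CH2:7]>>CCS[C@@H:2]1[O:4][C:3](C(F)(F)F)=[CH:9][CH2:6][CH2:7]1`: C6-C7 joins the two terminal methylene carbons, and O4-C2 joins the carbonyl oxygen to the sulfur-bearing carbon. To make room for them, C3-O4 drops to a single bond, C6-C9 drops to a single bond, C7-C2 drops to a single bond, and C9-C3 rises to a double bond. The product is a six-membered ring containing O4, with the trifluoromethyl group on C3 and the ethylthio group on C2. As drawn, from left to right, this step is a hetero-Diels-Alder reaction of a heterodiene with an alkene. The saddle point on this path is the exo one, with ethylthio as the reference group and a ring of six reacting atoms.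

Note to self: this one saddle point has several correct barriers. What does each kind of energy make of it? From which zero is it counted? The setting, unless another is named: electronic energy, ωB97M-V/def2-TZVP//B3LYP-D3(BJ)/def2-SVP, the gas phase, with a barrier measured from the separated molecules.

My starting number: the calculation gives a barrier of 12.8 kcal/mol at ωB97M-V/def2-TZVP//B3LYP-D3(BJ)/def2-SVP in the gas phase, in electronic energy, above the separated molecules. Next comes a barrier of 14.8 kcal/mol at ωB97M-V/def2-TZVP//B3LYP-D3(BJ)/def2-SVP in the gas phase, in electronic energy with zero-point energy, above the separated molecules. The enthalpy of activation is the enthalpy difference between the saddle point and its starting point, so it includes the zero-point and thermal terms along with the pressure-volume term. For this quantity, the entry is a barrier of 14.0 kcal/mol at ωB97M-V/def2-TZVP//B3LYP-D3(BJ)/def2-SVP in the gas phase, in enthalpy, above the separated molecules. Now free energy, harmonic to begin with: the step has a barrier of 28.0 kcal/mol at ωB97M-V/def2-TZVP//B3LYP-D3(BJ)/def2-SVP in the gas phase, in free energy (harmonic, 1 atm), above the separated molecules. With the low modes handled after Grimme, the entry is a barrier of 28.8 kcal/mol at ωB97M-V/def2-TZVP//B3LYP-D3(BJ)/def2-SVP in the gas phase, in free energy (low modes after Grimme, 1 atm), above the separated molecules. Changing the standard state brings a barrier of 26.1 kcal/mol at ωB97M-V/def2-TZVP//B3LYP-D3(BJ)/def2-SVP in the gas phase, in free energy (harmonic, 1 M), above the separated molecules on the harmonic side and a barrier of 26.9 kcal/mol at ωB97M-V/def2-TZVP//B3LYP-D3(BJ)/def2-SVP in the gas phase, in free energy (low modes after Grimme, 1 M), above the separated molecules on the Grimme side.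

So far, every count has begun at the separated molecules. The two partners also form a complex, which is the minimum at the reactant end of the path and a starting point of its own. From there the same saddle point stands at a barrier of 17.6 kcal/mol at ωB97M-V/def2-TZVP//B3LYP-D3(BJ)/def2-SVP in the gas phase, in electronic energy, above the complex of the two partners. The free-energy version of that count is a barrier of 23.2 kcal/mol at ωB97M-V/def2-TZVP//B3LYP-D3(BJ)/def2-SVP in the gas phase, in free energy (harmonic, 1 M), above the complex of the two partners. How far apart do the two zeros lie? Counted from the complex of the two partners the barrier in electronic energy at B3LYP-D3(BJ)/def2-SVP in the gas phase is 7.5 kcal/mol higher than counted from the separated molecules. One caution: in a basis of this size each partner borrows the other's basis functions once the two are close, which lowers the complex and the transition state by a few kcal/mol against the separated molecules (basis-set superposition).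

Where does the step lead? The step has a -31.1 kcal/mol reaction energy at B3LYP-D3(BJ)/def2-SVP in the gas phase, in electronic energy, between the minima at the two ends of the path. The same step has a -31.8 kcal/mol reaction energy at ωB97M-V/def2-TZVP//B3LYP-D3(BJ)/def2-SVP in the gas phase, in electronic energy, between the minima at the two ends of the path.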